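The forecaster's first thought on seeing the two structures would be a cycloaddition of a three-atom unit to a carbon-carbon double bond. Let us put the drawing on the board before we follow that thought: `CC(=O)[C:4]#[N+:3][O-:2].CCS[CH:8]=[CH2:9]>>CCS[C@H:8]1[C:4](C(C)=O)=[N:3][O:2][CH2:9]1`. For names, partner A is `CC(=O)[C:4]#[N+:3][O-:2]`, which bears O2, N3 and C4, and partner B is `[CH2:9]=[CH:8]SCC`, which bears C8 and C9. What we can read off the drawing is this. C4 bears the acetyl group, C8 bears the ethylthio group, and C9 is the methylene end of the double bond. C4-C8 forms and O2-C9 forms, and the product is a ring of five atoms that holds O2, N3, C4, C8 and C9.

Now the reasoning from the structures alone. The forecaster reasoned that the acetyl group would pull down the empty orbital of the three-atom unit. It reasoned also that the sulfur would push up the filled orbital of the alkene. The gap between these two orbitals was expected to be narrow, so the climb should be an easy one for a cycloaddition of this sort. The forecaster assumed that counting from a bound pair of molecules would add something to the climb. On the geometry, the forecaster judged that the carbon-carbon contact would be electronically the easier one to make, and that the carbon-oxygen contact should stay clearly the more open of the two at the saddle point. The forecaster pictured sulfur as a support for positive character that would develop on C8. With both contacts still stretched and the ring not yet made, the forecaster concluded that the saddle point would come early.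

So much for the view from the structures; we turn to the optimised saddle point, where the reacting atoms form a ring of five atoms. We begin with the carbon-carbon contact, for which the calculation finds C4-C8 at 2.17 Å at the transition state. On that distance, the forecast of 2.20 Å for C4-C8 was 0.03 Å too long, which counts as a hit. In the product this bond ends as C4-C8 at 1.51 Å at the product end of the path. The other contact comes out as O2-C9 at 2.28 Å at the transition state. The forecast of 2.50 Å for O2-C9 was 0.22 Å too long. Its end point is O2-C9 at 1.45 Å at the product end of the path. The saddle point has a single imaginary frequency of 423i cm-1, and within that motion C4-C8 makes up 63% of the stretching of the two forming bonds in the imaginary mode.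

Next we ask how much bonding stands behind these distances. A word on terms: by bond order is meant the Wiberg bond order in the IAO basis, by charge the IAO charge, at B3LYP-D3(BJ)/def2-SVP. At the saddle point, the bond order of C4-C8 at the transition state, 0.33, is larger than that of O2-C9, 0.25. Measured against the whole change, on average the two forming bonds stand at 30% of their change in bond order at the transition state. Where the saddle point lies on the path: the blind forecast that the transition state would be early holds: this is an early transition state. As to the course of the path, the path runs in one stage.

The orbitals are the next item on the board. In the computed orbital energies, the gap from the HOMO of partner B to the LUMO of partner A at B3LYP-D3(BJ)/def2-SVP, 3.6 eV, is smaller than the gap from the HOMO of partner A to the LUMO of partner B at B3LYP-D3(BJ)/def2-SVP, 7.9 eV. The flow of charge between the two molecules is the companion question, and here partner A has taken up 0.07 e of charge at the transition state.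

That leaves the energies, and we need a convention for them: the level is ωB97M-V/def2-TZVP//B3LYP-D3(BJ)/def2-SVP in the gas phase and the energies are given in electronic energy, unless something else is named; a barrier is counted from the complex of the two partners. We can split the climb from the separated molecules into what each molecule pays to reach its saddle-point shape and what the two get back from each other: the 21.5 kcal/mol of electronic energy to distort partner A, the 6.3 kcal/mol of electronic energy to distort partner B and the electronic interaction energy of -18.5 kcal/mol between them add up to the barrier of 9.3 kcal/mol in electronic energy above the separated molecules at B3LYP-D3(BJ)/def2-SVP in the gas phase. Across the whole path we have a reaction energy of -42.0 kcal/mol in electronic energy between the minima at the two ends of the path at ωB97M-V/def2-TZVP//B3LYP-D3(BJ)/def2-SVP in the gas phase. Finally the climb from the bound pair, which is a barrier of 20.6 kcal/mol in electronic energy above the complex of the two partners at ωB97M-V/def2-TZVP//B3LYP-D3(BJ)/def2-SVP in the gas phase. For the height, the blind forecast of 13.0 kcal/mol for the barrier in electronic energy above the complex of the two partners at ωB97M-V/def2-TZVP//B3LYP-D3(BJ)/def2-SVP in the gas phase was 7.6 kcal/mol too low.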